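Bonds to account for in `N#Cc1cccc(S[C:4]([O:6][CH2:2][CH:1]=[CH2:9])=[S:8])c1>>N#Cc1cccc(S[C:4](=[O:6])[S:8][CH2:9][CH:1]=[CH2:2])c1`: S8-C9 has to form and O6-C2 has to break. As drawn, from left to right, this step is a [3,3] rearrangement of an O-allylic thiono compound to the S-allylic thiolo compound, drawn as one step. Reactant: a dithiocarbonate whose central carbon is C4. C4 is single-bonded to O6, double-bonded to S8 and single-bonded to another sulfur, unlabelled, and that sulfur carries a benzene ring with a cyano group meta to it. O6 is bonded to the allyl group at C2, a methylene carbon. C1 is the middle carbon of the allyl group, with one hydrogen, and C9 is the terminal methylene end, double-bonded to C1. Read along the chain, the reacting atoms run S8, C4, O6, C2, C1, C9: six atoms, with the two that have to be joined at its ends. C4-O6 rises to a double bond and S8-C4 drops to a single bond. C2-C1 rises to a double bond and C1-C9 drops to a single bond. The product is again a dithiocarbonate, now with C4 as a carbonyl carbon: O6 is its oxygen, and two sulfurs sit on it, S8 and the one bearing the aryl group. S8 is bonded to the allyl group at C9, which is now the methylene carbon next to sulfur, and C2 is now the terminal methylene end. The geometries are those optimised in the gas phase, and a solvent model enters by single-point energies on them; all barriers rest on electronic energies from B3LYP-D3(BJ)/def2-SVP; a barrier is counted from the reactant at its lowest located minimum. This step's numbers are for its boat transition state. The barrier of this step is 24.7 kcal/mol in the gas phase, 22.9 kcal/mol in a conductor-like polarizable continuum model of acetonitrile, and the shift is -1.8 kcal/mol. Looking at all 367 counted steps of this class, the barrier shifts by a median of -1.6 kcal/mol, in eight of ten steps by -2.5 kcal/mol to -0.5 kcal/mol; this step belongs to those counted and lies within that span. For a further step that belongs to this class, take 1.6 kcal/mol off the value in the gas phase, and the result estimates that step's barrier in the conductor-like model of acetonitrile, in most cases within 1.1 kcal/mol, the span's greatest distance from the median; that margin is on the change of medium alone; at 1.1 kcal/mol the margin is over half of the median's 1.6 kcal/mol: the rule says which way the barrier shifts rather than how far. On the present step 24.7 kcal/mol less 1.6 kcal/mol comes out at 23.1 kcal/mol; computed in the conductor-like model of acetonitrile, the barrier is 22.9 kcal/mol; the gap, 0.2 kcal/mol, lies inside the margin; had nothing been taken off, 1.8 kcal/mol would lie between the two.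

How often such an estimate holds was counted on some computed cases of the class; for further cases it may hold less often.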